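`O=[C:7]1[CH:8]=[C:6](C(F)(F)F)[CH2:1]1`

The bonds to make and break here go by the labels C7, C8, C6 and C1 in `O=[C:7]1[CH:8]=[C:6](C(F)(F)F)[CH2:1]1>>O=[C:7]=[CH:8][C:6](C(F)(F)F)=[CH2:1]`. The step drawn here, read from left to right, is an electrocyclic ring opening of a cyclobutenone to a vinylketene. Start with the reactant, `O=[C:7]1[CH:8]=[C:6](C(F)(F)F)[CH2:1]1`. Its ring has four carbons and runs C7, C8, C6, C1 and back to C7. C7 is the carbonyl carbon: it carries an oxygen outside the ring by a double bond, and single bonds join it to C8 and to C1. C8 bears one hydrogen. C6 bears the trifluoromethyl group, the one substituent on the ring, and the ring's carbon-carbon double bond joins C6 to C8. C1 is a methylene carbon with two hydrogens, and it links C6 to C7. The one bond that breaks is C7-C1, the single bond between the carbonyl carbon and the methylene carbon, and with it the ring is lost. No new bond appears between atoms that were apart in the reactant. The other changes are changes of order along the chain of atoms that remains: C7-C8 rises to a double bond, C6-C1 rises to a double bond, and C8-C6 drops to a single bond. The product, `O=[C:7]=[CH:8][C:6](C(F)(F)F)=[CH2:1]`, is an open chain. C7 now bears two double bonds, one to the oxygen and one to C8, and C1 is a methylene end, double-bonded to C6, the carbon with the trifluoromethyl group. On geometries from B3LYP-D3(BJ)/def2-SVP throughout: electronic energies in the gas phase, with barriers from the minimum at the reactant end of the path. From B3LYP-D3(BJ)/def2-SVP to ωB97M-V/def2-TZVP this step's barrier goes from 25.4 kcal/mol to 28.4 kcal/mol: by +3.0 kcal/mol. Of its class 95 steps are computed alike: for them that move has a median of +4.1 kcal/mol, and eight of ten lie between +2.9 kcal/mol and +5.1 kcal/mol: this step lies inside that span. Add the class's median to a barrier at B3LYP-D3(BJ)/def2-SVP: in eight of ten or more of these steps the sum lay within 1.2 kcal/mol of the barrier at ωB97M-V/def2-TZVP; on a next step of the class allow for as much. For this step the sum is 29.5 kcal/mol and the barrier at ωB97M-V/def2-TZVP 28.4 kcal/mol: 1.1 kcal/mol apart, within the allowance; taken as it is, the barrier at B3LYP-D3(BJ)/def2-SVP misses that at ωB97M-V/def2-TZVP by 3.0 kcal/mol; this step is itself among the 95 steps counted.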